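`N[C:6](=O)/[C:5](O)=[C:3](/N)[OH:8]`

C6-O8, C5-C6 and C3-O8 are the bonds to be made and broken in `N[C:6](=O)/[C:5](O)=[C:3](/N)[OH:8]>>N[C:3]#[C:5]O.N[C:6](=O)[OH:8]`. This step is classed by the bonds that change in it: a carbon-oxygen bond forms, a carbon-carbon bond breaks, a carbon-oxygen bond breaks and a carbon-carbon double bond becomes a triple bond; the other members are steps that start from one molecule, taken from a public data set and computed anew, that share this pattern. Of a structure only the changing bonds, and which of them have an atom in common, decide on membership; 10 non-hydrogen atoms is the largest member's size.

What is the starting molecule? It is one open chain of three carbons, C6, C5 and C3, with a double bond between C5 and C3. C6 is the carbon of an amide group, with a carbonyl oxygen and an amino group on it. C5 carries a hydroxyl group. C3 carries an amino group and a second hydroxyl group, whose oxygen is O8.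

Which bonds change between these atoms? C3-O8 breaks and C6-O8 forms: O8 changes carbon, from C3 to C6. C5-C6 breaks, and C6 is parted from the chain. C5-C3 rises to a triple bond. At the saddle point C3, C5, C6 and O8 form a ring of four atoms.

What comes out? Two molecules. The new triple bond joins C3, which now bears only its amino group, to C5, which now bears only its hydroxyl group. The other molecule is new by its C6-O8 bond: C6 now bears the carbonyl oxygen, the amino group and O8 as a hydroxyl group.

B3LYP-D3(BJ)/def2-SVP, gas phase, for energies, geometries and harmonic frequencies alike; in this class one molecule passes through the saddle point, and both barriers count from the minimum at the reactant end of the path. The zero-point energy is the vibrational energy left at absolute zero; the saddle point's share less the starting point's is added to the electronic barrier. This step has an electronic barrier of 84.7 kcal/mol; with zero-point energy it stands at 82.3 kcal/mol: a correction of -2.4 kcal/mol.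

-3.4 kcal/mol is the median correction over 78 of the class's steps, and -4.2 kcal/mol to -2.4 kcal/mol holds four in five of them; the step told here lies at the upper end of that range. A margin of 1.0 kcal/mol around the electronic barrier less 3.4 kcal/mol took in at least four in five of these steps: keep it for a further step. On this step the rule predicts 81.3 kcal/mol, the calculation finds 82.3 kcal/mol, 1.0 kcal/mol away, inside the margin.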